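In `CO[Si:4]C.C1CC1[SiH3:1]>>CO[Si@H:4](C)[SiH2:1]C1CC1`, the bonds Si4-Si1 and Si4-H1 form and the bond Si1-H1 breaks. The step drawn here, read from left to right, is an insertion of a silylene into the Si-H bond of a hydrosilane. The silylene in this step bears a group bonded through oxygen on its silicon. On the left stand two molecules: `CO[Si:4]C`, whose Si4 carries a methoxy group and a methyl group and nothing else, and `[SiH3:1]C1CC1`, whose Si1 carries a cyclopropyl ring, H1 and two further hydrogens. On the right stands the single molecule `CO[Si@H:4](C)[SiH2:1]C1CC1`. Its Si4 carries four substituents: the methoxy group, the methyl group, the former H1 and Si1. The three-membered ring and the methoxy group keep all their bonds.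

The structures give the bonds that change, and they give no height for the step. The saddle point and the minima on both sides were optimised at B3LYP-D3(BJ)/def2-SVP, and every other level named here is a single point on those geometries. How high does the barrier stand at each of these levels, and how far does its number differ from one level to another? What part of it belongs to the dispersion term? Here the level is B3LYP-D3(BJ)/def2-SVP in the gas phase, energies are told in electronic energy and a barrier is measured from the separated molecules, save where something else is named.

The shifts come ahead of the barriers themselves. For the dispersion term taken alone, at B3LYP-D3(BJ)/def2-SVP, in electronic energy, the D3(BJ) dispersion term lowers the barrier, counted from the separated molecules, by 5.9 kcal/mol. The next level has another functional and another basis set. From B3LYP-D3(BJ)/def2-SVP to ωB97X-D/6-311+G(d,p)//B3LYP-D3(BJ)/def2-SVP the barrier, counted from the separated molecules, rises by 1.6 kcal/mol; both barriers are in electronic energy in the gas phase. The final level in the series has a further basis set. From B3LYP-D3(BJ)/def2-SVP to ωB97X-D/def2-TZVP//B3LYP-D3(BJ)/def2-SVP the barrier, counted from the separated molecules, moves by 0.7 kcal/mol: the two values count as about the same; both barriers are in electronic energy in the gas phase. With the shifts told, the barriers themselves can stand in a row. On the geometries optimised at B3LYP-D3(BJ)/def2-SVP, the saddle point's and those of the minima on both sides, the barrier in electronic energy above the separated molecules in the gas phase comes to 9.4 kcal/mol at B3LYP-D3(BJ)/def2-SVP, 15.3 kcal/mol at B3LYP/def2-SVP, 11.0 kcal/mol at ωB97X-D/6-311+G(d,p) and 8.7 kcal/mol at ωB97X-D/def2-TZVP.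

The reaction energy is the other number of the step, counted between the two molecules on the left and the one on the right. What value does each level assign to it? The step has a reaction energy that comes to -40.0 kcal/mol in electronic energy between the separate, relaxed molecules of the two sides at B3LYP-D3(BJ)/def2-SVP in the gas phase. Next comes a reaction energy that comes to -34.5 kcal/mol in electronic energy between the separate, relaxed molecules of the two sides at B3LYP/def2-SVP//B3LYP-D3(BJ)/def2-SVP in the gas phase. Then stands a reaction energy that comes to -40.9 kcal/mol in electronic energy between the separate, relaxed molecules of the two sides at ωB97X-D/6-311+G(d,p)//B3LYP-D3(BJ)/def2-SVP in the gas phase. The series ends with a reaction energy that comes to -42.2 kcal/mol in electronic energy between the separate, relaxed molecules of the two sides at ωB97X-D/def2-TZVP//B3LYP-D3(BJ)/def2-SVP in the gas phase.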